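`N#Cc1ccc([C:4]([O:3][CH2:1][C:6]#[CH:7])=[CH2:8])cc1`

How far along its path does the saddle point of this step lie, how does that go with the reaction energy, and where does the step stand among its like?

As drawn, C4 of the reactant `N#Cc1ccc([C:4]([O:3][CH2:1][C:6]#[CH:7])=[CH2:8])cc1` bears an aryl ring, and on that ring a cyano group stands para to C4. C4 also bears O3 and is double-bonded to C8, a terminal methylene carbon with two hydrogens and no other group. O3 is an ether oxygen, and its other bond goes to C1, a methylene carbon with two hydrogens. C1 is joined to C6, and C6 is triple-bonded to C7, the terminal alkyne carbon, which carries one hydrogen and no further group. The reacting atoms thus lie in one chain that runs C8, C4, O3, C1, C6, C7, and the aryl ring on C4 is the one substituent on that chain.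

The product is `N#Cc1ccc([C:4](=[O:3])[CH2:8][CH:7]=[C:6]=[CH2:1])cc1`. There C4 is the carbonyl carbon of a ketone and still bears the aryl ring. C8 is a methylene carbon between C4 and C7, C7 carries one hydrogen and is double-bonded to C6, and C6 is the central carbon of the allene, double-bonded also to C1, the terminal methylene carbon.

The step drawn here, read from left to right, is a propargyl Claisen-type [3,3]-sigmatropic rearrangement to an allene.

One bond forms and one breaks. C8-C7 forms and joins the two ends of the chain, and O3-C1 breaks, which parts the oxygen from the propargyl carbon. The four bonds between them change in the same step: C4-O3 rises to a double bond, C1-C6 rises to a double bond, C8-C4 drops to a single bond, and C6-C7 drops from a triple to a double bond. At the saddle point the reacting atoms form a ring of six atoms. The aryl ring, its cyano group and all the hydrogens stay on the atoms that bear them in the reactant.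

A bond's progress is the share made of its change in Wiberg bond order from end to end of the path; the energies, electronic, in the gas phase, at B3LYP-D3(BJ)/def2-SVP, count from the minimum at the reactant end of the path. 22.0 kcal/mol is the barrier, -28.9 kcal/mol the reaction energy. The saddle point in numbers: C8-C7 2.05 Å (bond order 0.42) and O3-C1 1.64 Å (bond order 0.66). 36%: so far, on the mean, the two forming and breaking bonds have come at the saddle point; over 190 steps of the class, computed alike, the median is 38%, and the middle eight tenths run from 35% to 41%: this step lies at the lower edge of that span, within a point of its end. Cut in two at their median reaction energy, -24.2 kcal/mol, these steps part so: the more downhill half has its saddle points at a median of 37%, the other half at 40%: in this class the bonds have come less far at the saddle points of the more downhill steps; this step is of the more downhill half. Beside two other classes computed alike, from the most downhill on, each with its median reaction energy and the median of how far the bonds have come at its saddle points: a retro-Diels-Alder loss of dinitrogen from the bicyclic adduct of an azine and an alkene, 214 steps: -35.3 kcal/mol, 39%; this step's class, 190 steps: -24.2 kcal/mol, 38%; an uncatalysed transfer of two hydrogens from an alcohol to a carbonyl group, 93 steps: +5.8 kcal/mol, 51%. In this step's class the bonds have come within 3 points of the class's median in eight of ten or more of the steps: so much to allow for on a next step of the class; less far the more downhill that next step is.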